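What barrier does the step `C[C@H:4]1[C:5](=O)[CH:9]=[C:1]1c1ccc(C#N)cc1>>C/[CH:4]=[C:1](\c1ccc(C#N)cc1)[CH:9]=[C:5]=O` have, and how far does that number differ from level to level?

C5-C4 is the one bond that has to break, and no new bond between separate atoms has to form. It is a bond of the four-membered carbon ring, joining C5, which carries the oxygen, to C4, which carries the methyl group. C1, the ring carbon with the cyanophenyl group, stays joined to C4 and C9. In the drawing, C5-C9 rises to a double bond, C1-C4 rises to a double bond, and C9-C1 drops to a single bond. The ring is gone in the product, and C5 ends up doubly bonded to both C9 and its oxygen.

The step drawn here, read from left to right, is an electrocyclic ring opening of a cyclobutenone to a vinylketene.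

The saddle point and the minima on both sides were optimised at B3LYP-D3(BJ)/def2-SVP in gas phase, and every other level here is a single point on those geometries. How high is the saddle point at the level of the optimisation? What do the other levels give? What separates reactant and product in energy?

For this answer, what follows is electronic energy at B3LYP-D3(BJ)/def2-SVP in the gas phase wherever nothing else is named, with each barrier counted from the reactant at its lowest located minimum. Opening the ring costs a 24.9 kcal/mol barrier above the reactant at its lowest located minimum, in electronic energy at B3LYP-D3(BJ)/def2-SVP in the gas phase. The first single point yields a 25.8 kcal/mol barrier above the reactant at its lowest located minimum, in electronic energy at B3LYP/6-31G(d)//B3LYP-D3(BJ)/def2-SVP in the gas phase. The second brings a 27.3 kcal/mol barrier above the reactant at its lowest located minimum, in electronic energy at PBE0-D3(BJ)/def2-SVP//B3LYP-D3(BJ)/def2-SVP in the gas phase. The third returns a 28.7 kcal/mol barrier above the reactant at its lowest located minimum, in electronic energy at ωB97X-D/6-311+G(d,p)//B3LYP-D3(BJ)/def2-SVP in the gas phase.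

Now the two ends of the step. Going from the ring to the open chain, the optimisation level gives a reaction energy between the reactant and the product, each at its lowest located minimum, in electronic energy at B3LYP-D3(BJ)/def2-SVP in the gas phase that comes to -0.2 kcal/mol. The first single point has a reaction energy between the reactant and the product, each at its lowest located minimum, in electronic energy at B3LYP/6-31G(d)//B3LYP-D3(BJ)/def2-SVP in the gas phase that comes to 2.1 kcal/mol. The second has a reaction energy between the reactant and the product, each at its lowest located minimum, in electronic energy at PBE0-D3(BJ)/def2-SVP//B3LYP-D3(BJ)/def2-SVP in the gas phase that comes to 4.1 kcal/mol. The third has a reaction energy between the reactant and the product, each at its lowest located minimum, in electronic energy at ωB97X-D/6-311+G(d,p)//B3LYP-D3(BJ)/def2-SVP in the gas phase that comes to 2.4 kcal/mol.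

What remains is the shift of the barrier against the level of the optimisation, taken in the same order. For the first single point, in electronic energy in the gas phase, the change from B3LYP-D3(BJ)/def2-SVP to B3LYP/6-31G(d)//B3LYP-D3(BJ)/def2-SVP moves the barrier, counted from the reactant at its lowest located minimum, by 0.9 kcal/mol, which counts as about the same. For the second, in electronic energy in the gas phase, the change from B3LYP-D3(BJ)/def2-SVP to PBE0-D3(BJ)/def2-SVP//B3LYP-D3(BJ)/def2-SVP raises the barrier, counted from the reactant at its lowest located minimum, by 2.4 kcal/mol. For the third, in electronic energy in the gas phase, the change from B3LYP-D3(BJ)/def2-SVP to ωB97X-D/6-311+G(d,p)//B3LYP-D3(BJ)/def2-SVP raises the barrier, counted from the reactant at its lowest located minimum, by 3.8 kcal/mol.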